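`O=C1CC[N+:9](=[CH2:1])[N-:6]1.CCC(=O)/[CH:3]=[CH:7]\C`

Which bonds have to be made and which broken among C1, C7, N6 and C3 in `O=C1CC[N+:9](=[CH2:1])[N-:6]1.CCC(=O)/[CH:3]=[CH:7]\C>>CCC(=O)[C@H:3]1[N:6]2C(=O)CC[N:9]2[CH2:1][C@H:7]1C`?

The step drawn here, read from left to right, is a 1,3-dipolar cycloaddition of an azomethine imine to an alkene.

Two bonds form: C1-C7 and N6-C3. No bond breaks. C1-N9 drops to a single bond, and C7-C3 drops to a single bond.

What are the two molecules on the left? The azomethine imine is a five-membered ring of two adjacent nitrogens, two methylene groups and a carbonyl carbon. N6 carries the negative charge and is bonded to the carbonyl carbon. N9 carries the positive charge and holds C1, a methylene end outside the ring, by a double bond. The alkene is an open chain: C3 carries a propanoyl group and one hydrogen, C7 a methyl group and one hydrogen, and the propanoyl and methyl groups stand cis across C7-C3 as drawn.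

What stands on the right? It is one neutral molecule of two five-membered rings that share a nitrogen-nitrogen bond. The new ring runs N6, C3, C7, C1, N9. In it, C1 is a methylene group, while C3 and C7 are stereocentres, each drawn with a fixed configuration. N6 is bonded to N9, C3 and the carbonyl carbon.

The comparison is of electronic energies in the gas phase; one set of geometries, optimised at B3LYP-D3(BJ)/def2-SVP, serves both levels; reaction energies are differences between the separate, relaxed molecules of the two sides.

For this step the calculation gives a reaction energy of -42.2 kcal/mol at M06-2X/def2-TZVP and of -45.6 kcal/mol at ωB97M-V/def2-TZVP: a shift of -3.4 kcal/mol.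

For this class (238 counted steps), the shift has a median of -2.9 kcal/mol, eight of ten from -3.4 kcal/mol to -2.3 kcal/mol; this step, one of those counted, lies at the lower end of that span.

For a further step of this class, the estimate of the reaction energy at ωB97M-V/def2-TZVP is the value at M06-2X/def2-TZVP less 2.9 kcal/mol, allowing 0.6 kcal/mol, that span's farthest reach from its median; it is the shift's spread that the margin measures: how near either level comes to the true value is another matter.

Worked on this step, -42.2 kcal/mol less 2.9 kcal/mol makes -45.1 kcal/mol; the calculation at ωB97M-V/def2-TZVP has -45.6 kcal/mol, 0.5 kcal/mol away, inside the margin.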